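In `Fc1cc(F)cc([C@@H:4]2[CH:3]=[CH:9][CH2:8][CH:1]=[CH:2]2)c1>>Fc1cc(F)cc(-[c:4]2[cH:3][cH:9][cH:8][cH:1][cH:2]2)c1.[H][H]` one bond has to be made, H4-H8, and two have to be broken, H4-C4 and C8-H8. Start with where those hydrogens are. The reactant, `Fc1cc(F)cc([CH:4]2[CH:3]=[CH:9][CH2:8][CH:1]=[CH:2]2)c1`, is a cyclohexadiene: a ring of six carbons with a phenyl ring attached to it, and that phenyl ring bears two fluorines, each meta to the link. Walk round the six-carbon ring from C4 to C3, C9, C8, C1, C2 and back to C4. H4 is on C4, the carbon that carries the fluorinated ring, and H8 is on C8, the methylene carbon straight across from it. The two double bonds as drawn are C3-C9 and C1-C2, and each has one end next to C4 and the other end next to C8. C4 and C8 therefore carry no double bond at all, and each is bonded to four atoms. Take H4 off C4 and H8 off C8, and each of those carbons is left bonded to three atoms: C4 to C3, C2 and the fluorinated ring, C8 to C9, C1 and its other hydrogen. That other hydrogen stays where it is. So the bonding in the ring has to shift. C4-C3, C4-C2, C9-C8 and C8-C1 are single bonds in the reactant, and each gains double-bond character. C3-C9 and C1-C2, the old double bonds, become bonds of a phenyl ring, alike with the other four as drawn. The product `Fc1cc(F)cc(-[c:4]2[cH:3][cH:9][cH:8][cH:1][cH:2]2)c1` therefore has two phenyl rings joined by the bond from C4, and that bond, like every bond in the fluorinated ring, is untouched. The second product, `[H][H]`, is the hydrogen molecule made from H4 and H8. All of these changes belong to the same step, so the one thing to ask is how high its barrier stands.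

Energies are electronic, at B3LYP-D3(BJ)/def2-SVP; the barrier is counted from the minimum at the reactant end of the path; each number in a solvent rests on single points at the gas-phase geometries and is set against the gas phase; 0.5 kcal/mol or less counts as about the same. The calculation finds a barrier of 45.4 kcal/mol in the gas phase for this step. With the conductor-like model, acetonitrile lowers the barrier by 0.3 kcal/mol; toluene lowers it by 0.2 kcal/mol: both count as about the same as in the gas phase. With SMD, acetonitrile leaves the barrier unchanged to the tenth of a kcal/mol; toluene raises it by 0.1 kcal/mol: both count as about the same as in the gas phase. Which of the two continuum models is used, the conductor-like one or SMD, moves the barrier by no more than 0.5 kcal/mol for either solvent. The charges are IAO charges. The named atoms are the ring carbons C1, C2, C3, C4, C8 and C9 of the cyclohexadiene and the hydrogens H4 and H8; at them H4-H8 forms, H4-C4 and C8-H8 break, C4-C3, C4-C2, C9-C8 and C8-C1 gain double-bond character, and C3-C9 and C1-C2 become bonds of the new phenyl ring. Signs aside, the named atoms bear 0.35 e less charge at the transition state than at the reactant end of the path. In every 100 steps computed alike whose named atoms bear over 0.10 e less charge, signs aside, at the transition state, acetonitrile in the conductor-like model lowers the barrier in 31, raises it in 33 and leaves it about the same in 36: this step belongs to the 36 with about the same barrier; in SMD acetonitrile leaves this step's barrier about the same.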